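On seeing `CC(C)c1cc[c:2](-[c:8]2[n:9][o:6][c:1](=O)[o:7]2)cc1>>CC(C)c1cc[c:2]([N:9]=[C:8]=[O:7])cc1.O=[C:1]=[O:6]` the forecaster reasoned that the ring should fall apart and the aryl group should shift in a single transition state.

As drawn, from left to right, this step is a loss of carbon dioxide from a dioxazolone to an isocyanate (the Lossen type).

What can be read off the drawing before anything else is asked? The reactant holds a five-membered ring with one exocyclic oxygen, and a para-isopropylphenyl group hangs on that ring. The ring carbon C2 of that group is joined to C8. C8 is bonded to N9 and O7, N9 is bonded to O6, and C1 links O6 with O7 and carries the exocyclic oxygen. In the products C2 stands on N9, the chain of N9, C8 and O7 makes up the isocyanate, and C1 leaves with O6 as carbon dioxide. So C2-N9 forms, while C2-C8, N9-O6 and C1-O7 break.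

Which of these bonds should give way most readily? The forecaster reasoned that the weakest ring bonds should break first. It expected the ring opening to lead and the aryl migration to lag. The forecaster argued that the aryl group would not yet have committed to moving toward nitrogen at the saddle point. It expected C2-C8 to be only slightly stretched there, and it expected C1-O7 to be partly broken. The forecaster also guessed a figure for each of these two lengths. It reasoned that the most exothermic bond formations would come after the saddle point. The forecaster concluded that the transition state would be early, with the migration so underdeveloped. It pictured a process that would need heating and run cleanly without catalysis, and it guessed a barrier height to suit.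

Each of those claims needs a number of its own, and geometry comes first. Start with the bond that ties the aryl group to the ring. The path opens with C2-C8 measuring 1.46 Å at the reactant end of the path, and the saddle point has C2-C8 measuring 1.52 Å at the transition state. The forecast of 1.55 Å for C2-C8 is 0.03 Å longer than the calculated value and counts as a hit.

How wide has the ring opened at C1-O7? The optimised structures have C1-O7 measuring 1.38 Å at the reactant end of the path, and at the saddle point C1-O7 measuring 2.06 Å at the transition state. The forecast of 1.95 Å for C1-O7 is 0.11 Å shorter than the calculated value and counts as a hit.

Two distances remain to be seen. On the nitrogen side of the ring the path has N9-O6 measuring 1.41 Å at the reactant end of the path, and then N9-O6 measuring 1.95 Å at the transition state. The new bond stands at C2-N9 measuring 2.13 Å, and then comes to C2-N9 measuring 1.39 Å at the product end of the path.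

Distances are one measure, and the next question needs another. For that, bond orders are Wiberg bond orders in the IAO basis and charges are IAO charges, at B3LYP-D3(BJ)/def2-SVP. How much of each bond is left at the saddle point? The two ring bonds that open show a bond order of 0.34 for N9-O6 at the transition state and a bond order of 0.24 for C1-O7. The aryl group's two contacts show a bond order of 0.85 for C2-C8 and a bond order of 0.18 for C2-N9. The bonds that end up in the isocyanate and in carbon dioxide carry a bond order of 1.48 for C8-O7 and a bond order of 1.66 for O6-C1.

Bare bond orders leave one thing open: how far each has travelled toward its product value. For the ring, N9-O6 has covered 66% of the way to its product bond order, and C1-O7 has covered 76% of the way to its product bond order. For the aryl group, C2-N9 has covered 16% of the way to its product bond order, and C2-C8 has covered 21% of the way to its product bond order. The four forming and breaking bonds have made 45% of their change in bond order on average. The blind forecast that the transition state would be early does not hold: the transition state is central.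

What of the sequence along the way? Along the path C2-C8 lags behind N9-O6, and along the path C2-C8 lags behind C1-O7. At the transition state, C2-C8 and C2-N9 are about equally far along. Along the path the bonds change in one stage.

Which motions make up the saddle point itself? The structure has a single imaginary frequency of 440i cm-1. N9-O6 makes up 42% of the stretching of the four forming and breaking bonds in the imaginary mode, and C1-O7 makes up 36% of the stretching of the four forming and breaking bonds in the imaginary mode. C2-N9 makes up 21% of the stretching of the four forming and breaking bonds in the imaginary mode, and C2-C8 makes up 1% of the stretching of the four forming and breaking bonds in the imaginary mode.

Where does charge sit on the two oxygens that each lose a ring bond? For O7 the calculation has -0.30 e on O7 at the reactant end of the path and -0.46 e on O7 at the transition state. For O6 the values are -0.21 e on O6 at the reactant end of the path and -0.32 e on O6 at the transition state.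

That leaves the energies. Barriers are counted from the minimum at the reactant end of the path; unless something else is named they are given in electronic energy, in the gas phase, at ωB97M-V/def2-TZVP//B3LYP-D3(BJ)/def2-SVP. How do the two ends of the path stand to each other? The computed figure is a reaction energy in electronic energy between the minima at the two ends of the path at ωB97M-V/def2-TZVP//B3LYP-D3(BJ)/def2-SVP in the gas phase that comes to -40.1 kcal/mol.

Does the surrounding medium matter for the climb? Going from the gas phase to a conductor-like polarizable continuum model of toluene at B3LYP-D3(BJ)/def2-SVP, in electronic energy, moves the barrier, counted from the reactant at its lowest located minimum, by 0.5 kcal/mol, which counts as about the same. Going from the gas phase to a conductor-like polarizable continuum model of acetonitrile at B3LYP-D3(BJ)/def2-SVP, in electronic energy, lowers the barrier, counted from the reactant at its lowest located minimum, by 1.1 kcal/mol.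

How high, then, is the barrier itself? On the geometries optimised at B3LYP-D3(BJ)/def2-SVP, the saddle point's and those of the minima on both sides, the barrier in electronic energy above the minimum at the reactant end of the path in the gas phase comes to 41.9 kcal/mol at B3LYP-D3(BJ)/def2-SVP, 41.1 kcal/mol at B3LYP/6-31G(d), 49.6 kcal/mol at M06-2X/def2-TZVP, 46.4 kcal/mol at PBE0-D3(BJ)/def2-TZVP and 44.9 kcal/mol at ωB97M-V/def2-TZVP. The blind forecast of 31.0 kcal/mol for the barrier in electronic energy above the minimum at the reactant end of the path at ωB97M-V/def2-TZVP//B3LYP-D3(BJ)/def2-SVP in the gas phase lies 13.9 kcal/mol under the calculated value.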